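How high is the barrier here? We turn to the board and draw the molecule: `Cc1cccc[c:7]1[NH:2][C:1]([N:5]1[CH2:3]C=C(C(=O)NCc2ccc(NC(=O)CC(=O)O)cc2)[C@H:4]1C(C)C)=[O:6]`. The moving bond is C1-N5, which joins the urea carbon C1 to the ring nitrogen N5. C1 also carries O6 and N2, and N2 carries a tolyl ring and a hydrogen. N5 closes an unsaturated ring through C3, a methylene, and C4, a methine bearing an isopropyl group. The ring carbon beside C4 holds a carboxamide, whose nitrogen leads through a benzylic methylene to a phenyl ring ending in a malonic acid amide. The motion is a turn about the carbon-nitrogen bond in a urea. At the outset C3 stands on the side of O6, and at the finish C4 does. The source of energies and structures is OrbMol v2 (a neural network potential).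

The forecaster began at N2, placing the tolyl ring on the side of O6 and the hydrogen of N2 toward whichever ring carbon sat opposite O6. That hydrogen was small, the forecaster reasoned, so the crowded C4 could tolerate sitting beside it at the outset, and it could also reach toward the carboxamide oxygen, an attraction that counted in the gas phase. At the finish C4 lay beside O6, with its own hydrogen near the carbonyl plane and the isopropyl group turned out of it, a mild strain offset by relief around N2. The forecaster judged that these effects nearly cancelled, leaving the outset slightly ahead. For the barrier, the forecaster looked to the lost overlap of the N5 lone pair with the carbonyl, and reasoned that N2 shared that donation, weakening each partial double bond relative to an ordinary amide. At the top the forecaster pictured N5 pyramidalising and the axis stretching.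

Counting starts at the first minimum, in gas-phase electronic energy. The computation shows a 10.1 kcal/mol barrier. The barrier belongs to a single initial conformer. We also read a barrier of 9.1 kcal/mol for the way back, and the end lies 1.0 kcal/mol above the start. The potential was trained to match ωB97M-V/def2-TZVPD.

We now sketch the path on the board, torsion by torsion. The torsion O6-C1-N5-C3 reads 62° at the top, against about -10° at the outset and about 165° at the finish. At the outset the dihedral angle O6-C1-N5-C4 is about -175°, at the top -61°, at the finish about 5°. At the top C3 and C4 straddle the carbonyl plane and lean toward O6. Next we turn to the bonds around the urea carbon and the angles around the ring nitrogen. At the outset C1-N5 is 1.37 Å, at the top 1.44 Å, at the finish 1.37 Å. At the outset the sum of the three bond angles at N5 is 358°, at the top about 335°, at the finish 358°. C1-N2 passes from 1.38 Å through 1.36 Å at the top to 1.38 Å, and at the outset C1-O6 is 1.22 Å, at the top 1.21 Å, at the finish 1.22 Å. At the outset the departure from flat about N2-C1 is about 5°, at the top about 0°, at the finish about 0°. Only one of the two paths over the top was calculated.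

We now hold the forecast against these numbers. On the barrier the forecaster said 12.0 kcal/mol, which is 1.9 kcal/mol too high. On end minus start the forecaster said 0.5 kcal/mol, which is 0.5 kcal/mol too low. The guess for the axis at the saddle point, 1.45 Å, came out 0.01 Å too long.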